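`C1CC1[C:5]#[N+:6][O-:3].C[C:9]#[C:4]Br`

C5-C4 and O3-C9 are the bonds that have to be made in `C1CC1[C:5]#[N+:6][O-:3].C[C:9]#[C:4]Br>>C[c:9]1[o:3][n:6][c:5](C2CC2)[c:4]1Br`, and the drawing marks none that has to break outright. What has to be known about the partners? In `[O-:3][N+:6]#[C:5]C1CC1`, C5 carries the cyclopropane ring and is triply bonded to N6, and N6 holds O3; O3 bears the negative charge and N6 the positive one. In `C[C:9]#[C:4]Br`, C9 carries the methyl group, C4 carries the bromine, and the two carbons are triply bonded. So C5 has to meet C4, and O3 has to meet C9. The product `C[c:9]1[o:3][n:6][c:5](C2CC2)[c:4]1Br` has a five-membered ring running through O3, N6, C5, C4 and C9, with the bromine on C4 and the methyl group on C9.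

As drawn, from left to right, this step is a 1,3-dipolar cycloaddition of a nitrile oxide to an alkyne.

A sceptic asks next where the structures come from. The saddle point and the minima on both sides were optimised at B3LYP-D3(BJ)/def2-SVP, and at the saddle point the reacting atoms form a ring of five atoms. Every other level here is a single point on those same geometries. Three things stay open. How high is the barrier at the level of the optimisation? What is the reaction energy there? And what do two other levels make of the same geometries?

Unless the sentence names something else, read every energy as electronic energy at B3LYP-D3(BJ)/def2-SVP in the gas phase and every barrier as measured from the separated molecules. The calculation finds a barrier that comes to 10.4 kcal/mol in electronic energy above the separated molecules at B3LYP-D3(BJ)/def2-SVP in the gas phase. The step as a whole carries a reaction energy that comes to -85.5 kcal/mol in electronic energy between the separate, relaxed molecules of the two sides at B3LYP-D3(BJ)/def2-SVP in the gas phase.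

What does a second level make of these geometries? On those geometries it returns a barrier that comes to 17.6 kcal/mol in electronic energy above the separated molecules at M06-2X/def2-TZVP//B3LYP-D3(BJ)/def2-SVP in the gas phase. Beside it stands a reaction energy that comes to -83.2 kcal/mol in electronic energy between the separate, relaxed molecules of the two sides at M06-2X/def2-TZVP//B3LYP-D3(BJ)/def2-SVP in the gas phase. How large is the shift against the level of the optimisation? Going from B3LYP-D3(BJ)/def2-SVP to M06-2X/def2-TZVP//B3LYP-D3(BJ)/def2-SVP, in electronic energy in the gas phase, raises the barrier, counted from the separated molecules, by 7.2 kcal/mol.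

The last question concerns a third level. On the same geometries it returns a barrier that comes to 11.2 kcal/mol in electronic energy above the separated molecules at PBE0-D3(BJ)/def2-SVP//B3LYP-D3(BJ)/def2-SVP in the gas phase. For the step as a whole there is a reaction energy that comes to -92.4 kcal/mol in electronic energy between the separate, relaxed molecules of the two sides at PBE0-D3(BJ)/def2-SVP//B3LYP-D3(BJ)/def2-SVP in the gas phase. What is the shift this time? Going from B3LYP-D3(BJ)/def2-SVP to PBE0-D3(BJ)/def2-SVP//B3LYP-D3(BJ)/def2-SVP, in electronic energy in the gas phase, moves the barrier, counted from the separated molecules, by 0.8 kcal/mol: the two values count as about the same.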